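The reactant `CC(C)(C)[C:4]1=[CH:2][C@:1]2(C(F)(F)F)[C:10](=O)[O:9][C@H:7]1[CH:8]=[CH:11]2` carries a trifluoromethyl group on C1, and C1 is also bonded to the carbonyl carbon C10. The ring oxygen O9 links C10 to C7, which bears one hydrogen. The tert-butyl group stands on C4, the neighbour of C7.

The step as drawn is `CC(C)(C)[C:4]1=[CH:2][C@:1]2(C(F)(F)F)[C:10](=O)[O:9][C@H:7]1[CH:8]=[CH:11]2>>O=[C:10]=[O:9].CC(C)(C)[c:4]1[cH:7][cH:8][cH:11][c:1](C(F)(F)F)[cH:2]1`.

The step drawn here, read from left to right, is a retro-Diels-Alder loss of carbon dioxide from the bicyclic adduct of a 2-pyrone and an alkyne.

Which bonds have to go? C1-C10 and C7-O9 both break, and C10 and O9 leave as carbon dioxide. The six carbons C1, C2, C4, C7, C8 and C11 remain in one ring. C2-C4 and C8-C11 are drawn double in the reactant, and in the product that ring is a benzene ring.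

How much energy should the step release? The forecaster reasoned that the products would gain a benzene ring and the very stable double bonds of carbon dioxide. It expected a strongly downhill step.

What should the climb cost? The forecaster reasoned that the benzene ring developing at the saddle point would lower the cost of stretching the two bonds. It also thought that the trifluoromethyl group on C1 would help slightly.

Now the saddle point itself. What follows is electronic energy at ωB97M-V/def2-TZVP on geometries from B3LYP-D3(BJ)/def2-SVP in the gas phase wherever nothing else is named, with each barrier counted from the reactant at its lowest located minimum. For this saddle point the calculation has a barrier of 20.4 kcal/mol in electronic energy above the reactant at its lowest located minimum at ωB97M-V/def2-TZVP//B3LYP-D3(BJ)/def2-SVP in the gas phase.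

The blind forecast of 25.0 kcal/mol for the barrier in electronic energy above the reactant at its lowest located minimum at ωB97M-V/def2-TZVP//B3LYP-D3(BJ)/def2-SVP in the gas phase was 4.6 kcal/mol too high.

From where else can the count start? The path has a minimum of its own at the reactant end. Measured from there, the computed climb is a barrier of 20.4 kcal/mol in electronic energy above the minimum at the reactant end of the path at ωB97M-V/def2-TZVP//B3LYP-D3(BJ)/def2-SVP in the gas phase.

What do other levels make of the same geometries? The barrier in electronic energy above the reactant at its lowest located minimum in the gas phase, always with the saddle point and the minima on both sides as optimised at B3LYP-D3(BJ)/def2-SVP, comes to 15.3 kcal/mol at B3LYP-D3(BJ)/def2-SVP, 13.8 kcal/mol at B3LYP-D3(BJ)/def2-TZVP, 20.8 kcal/mol at M06-2X/def2-TZVP and 20.4 kcal/mol at ωB97M-V/def2-TZVP.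

Two of these numbers can also be read as shifts. Set against B3LYP-D3(BJ)/def2-SVP, B3LYP-D3(BJ)/def2-TZVP//B3LYP-D3(BJ)/def2-SVP lowers the barrier, counted from the reactant at its lowest located minimum, by 1.5 kcal/mol, both in electronic energy in the gas phase. Beside it stands the second shift: set against B3LYP-D3(BJ)/def2-SVP, M06-2X/def2-TZVP//B3LYP-D3(BJ)/def2-SVP raises the barrier, counted from the reactant at its lowest located minimum, by 5.5 kcal/mol, both in electronic energy in the gas phase.

Where does the step lead? The path ends with a reaction energy of -52.9 kcal/mol in electronic energy between the minima at the two ends of the path at B3LYP-D3(BJ)/def2-SVP in the gas phase. The calculation also has a reaction energy of -47.0 kcal/mol in electronic energy between the minima at the two ends of the path at ωB97M-V/def2-TZVP//B3LYP-D3(BJ)/def2-SVP in the gas phase. For the separated products it reaches a reaction energy of -42.8 kcal/mol in electronic energy between the separate, relaxed molecules of the two sides at ωB97M-V/def2-TZVP//B3LYP-D3(BJ)/def2-SVP in the gas phase.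

The blind forecast of -50.0 kcal/mol for the reaction energy in electronic energy between the separate, relaxed molecules of the two sides at ωB97M-V/def2-TZVP//B3LYP-D3(BJ)/def2-SVP in the gas phase was 7.2 kcal/mol too low.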